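Let me look at what I have before I change anything. The molecule is `[H]/N=C(\N)C(C)(C)[C-]=[NH2+]`. With labels it reads `[H]/[N:9]=[C:2](\N)[C:5](C)([C-:1]=[NH2+:3])[CH3:8]`. I read it atom by atom. C5 is a carbon with four carbon neighbours. Two of them are methyl groups, and one of those methyl carbons is C8. The third neighbour is C2, which carries an amino group and a double bond to N9. N9 carries one hydrogen. The fourth neighbour is C1, and C1 is the odd one. It is drawn with a negative formal charge. It has just two neighbours, C5 and N3, and its bond to N3 is drawn double. N3 carries two hydrogens and the positive formal charge. There is no ring in this drawing.

Our convention, and no finding, settles which of several like atoms carries a label into the next step; apart from that an atom keeps its label through the whole chain. From the first structure to the last, by the labels: C8-C1 and C1-N9 are there at the end and were not at the start; C8-C5 was there at the start and is not at the end.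

What is open? Which step holds which of these changes? How far has each bond come at its saddle point? How high is each barrier?

I take the first step. In step 1 C8-C1 forms and C8-C5 breaks. A methyl group changes its carbon neighbour. C8 sits on C5 in the reactant and on C1 in the product. The product is `[H]/N=C(N)/C(C)=C(/C)N`, and with labels `[H]/[N:9]=[C:2](N)/[C:5](C)=[C:1](\[NH2:3])[CH3:8]`. I read off it what is new. C1 now has three neighbours: C5, N3 and C8. The formal charges are gone from the drawing. N3 is a plain amino nitrogen, and C1-N3 drops to a single bond. C5 has three neighbours, namely one methyl group, C2 and C1. C5-C1 rises to a double bond. Around C2 nothing is redrawn: it has its amino group and its double bond to N9. The molecule is an open chain, and it is a single molecule.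

Now the saddle point of this step. Three of the four atoms whose bonds change form a ring there: C8, C5 and C1. N3 lies outside that ring. How far is the methyl carbon from each of its two partners? One convention is needed here: charges are IAO charges and bond orders are Wiberg bond orders in the IAO basis, at B3LYP-D3(BJ)/def2-SVP on the data set's geometries. The optimised structure has C8-C5 at 2.01 Å and C8-C1 at 1.92 Å at the saddle point of step 1. For these two bonds I find a bond order of 0.46 for C8-C5 and a bond order of 0.51 for C8-C1. The other two changing bonds show a bond order of 1.36 for C1-N3 and a bond order of 1.33 for C5-C1.

How high does this saddle point lie?

The energies are electronic energies, without zero-point or thermal corrections; the level is B3LYP-D3/TZVP, the medium the gas phase; a barrier counts from the molecule before its step, optimised on its own. The energies are the RGD1 data set's own, at B3LYP-D3/TZVP; the set tied each saddle point to its reaction by a trained classifier and reports no path followed from any of them at a DFT level; bond orders and charges are ours, at B3LYP-D3(BJ)/def2-SVP on its geometries. The data set lists step 1 in the opposite direction: there the side told here as the reactant is listed as the product, and the barrier told here is counted from the data set's own energies of the saddle point and of that side.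

The methyl shift comes with a barrier of 42.6 kcal/mol for step 1. Its balance is a reaction energy of -37.0 kcal/mol for step 1. The way back has a reverse barrier of 79.6 kcal/mol for step 1.

Now the second step. I carry the labels over. The reactant is the molecule just drawn. N9 is doubly bonded to C2. C2 is singly bonded to C5. C5 is doubly bonded to C1. That is a string of four atoms with two double bonds and a single bond between them. N9 and C1 are its two tips. Which bond is new here? In step 2 C1-N9 forms. The product is `CC1=C(N)NC1(C)N`, and with labels `C[C:5]1=[C:2](N)[NH:9][C:1]1([NH2:3])[CH3:8]`. This molecule holds a ring of four atoms. Its members are N9, C2, C5 and C1. I check each one. C1 has four neighbours: N9, C5, the amino nitrogen N3 and the methyl carbon C8. C5-C1 drops to a single bond. C2-C5 rises to a double bond. C2-N9 drops to a single bond, and N9 keeps its hydrogen. C2 carries its amino group outside the ring, and C5 carries its methyl group outside the ring.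

At the saddle point the reacting atoms form a ring of four atoms. How close are C1 and N9 there? In the calculation there is a C1-N9 distance of 2.15 Å at the saddle point of step 2, with a bond order of 0.37 for C1-N9. Around the ring I read a bond order of 1.08 for C5-C1, a bond order of 1.40 for C2-C5 and a bond order of 1.36 for C2-N9.

And the energies? The ring closure has a barrier of 43.4 kcal/mol for step 2. Its balance is a reaction energy of 25.3 kcal/mol for step 2. For the way back the computed value is a reverse barrier of 18.1 kcal/mol for step 2.

We have joined these steps, which the data set holds as separate entries: one entry's product is the next entry's reactant, and its energies in the two entries agree within 0.05 kcal/mol. The numbers do not say that a molecule would take this road.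

I set the two barriers side by side and ask where the chain comes out. Step 2's barrier, 43.4 kcal/mol, is the largest, but step 1's, 42.6 kcal/mol, lies within 3.0 kcal/mol of it: no step of this chain is called the slowest. This chain ends 11.7 kcal/mol below the starting molecule.

Next I turn to the heights, counted over the whole chain. The saddle point of step 2 lies 6.4 kcal/mol above the starting molecule: the product of step 1 lies 37.0 kcal/mol below the starting molecule, and step 2's barrier of 43.4 kcal/mol comes on top of that. From the product of step 1 to the saddle point of step 2 this chain rises by 43.4 kcal/mol: the largest rise from any of its points to a later saddle point. No point of this chain lies higher than the saddle point of step 1, 42.6 kcal/mol above the starting molecule.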